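How high is the barrier on each of the two paths open to this amine oxide, and what tells their transition states apart?

Let us begin with what the drawing shows, the reactant `C[N+:2](C)([C@@H:1](C1CC1)[CH:9]=[CH2:7])[O-:3]`. C1 carries a cyclopropyl group and a vinyl group, and it is bonded to N2. The vinyl group consists of C9 and the terminal carbon C7. N2 carries the positive formal charge and two methyl groups, and O3, with the negative formal charge, sits on N2. So O3 and C7 are two ends that can meet, and C1 is the carbon that can part from nitrogen.

Written out, the Z-alkene path is `C[N+:2](C)([C@@H:1](C1CC1)[CH:9]=[CH2:7])[O-:3]>>C[N:2](C)[O:3][CH2:7]/[CH:9]=[CH:1]\C1CC1` and the E-alkene path is `C[N+:2](C)([C@H:1](C1CC1)[CH:9]=[CH2:7])[O-:3]>>C[N:2](C)[O:3][CH2:7]/[CH:9]=[CH:1]/C1CC1`. The paths are drawn from mirror-image forms of the amine oxide, but either enantiomer can take either path. Both make and break the same drawn bonds: C7-O3 forms and C1-N2 breaks. C9-C1 rises to a double bond and C7-C9 drops to a single bond. The product has no formal charges left, and N2 keeps its two methyl groups and stays bonded to O3. The fork lies in the new double bond between C9 and C1. On the Z-alkene path the cyclopropyl group and the methylene end bearing oxygen stand cis across it, and on the E-alkene path they stand trans.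

Now, before any number, ask what one would expect from the structures alone. The forecaster pictured the cyclopropyl group pointing outward on the E-alkene path, in an open region. It pictured the group tucked inward on the Z-alkene path. The forecaster reasoned that an inward-pointing group on C1 would sit close to the two methyl groups on N2. The forecaster judged that electronic factors would be essentially identical on the two paths. The forecaster expected that the E-alkene path would have the lower barrier. It expected the gap to reflect the cost of pushing the cyclopropyl group against the nitrogen.

Energies are given in electronic energy at ωB97M-V/def2-TZVP//B3LYP-D3(BJ)/def2-SVP in the gas phase and a barrier is counted from the reactant at its lowest located minimum, unless something else is named. On the order of the two barriers, the blind forecast that the E-alkene path would have the lower barrier holds: the barrier in electronic energy above the reactant at its lowest located minimum at ωB97M-V/def2-TZVP//B3LYP-D3(BJ)/def2-SVP in the gas phase on the E-alkene path, 20.9 kcal/mol, is lower than that on the Z-alkene path, 24.9 kcal/mol. As for the size of the gap, the blind forecast of 2.0 kcal/mol for the gap by which the E-alkene path would lie below the other, both barriers taken in electronic energy above the reactant at its lowest located minimum at ωB97M-V/def2-TZVP//B3LYP-D3(BJ)/def2-SVP in the gas phase, came out 2.0 kcal/mol too small, which counts as a hit.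

In the calculation, the E-alkene path is favoured over the Z-alkene path, of the paths computed, and the barrier in electronic energy above the reactant at its lowest located minimum at ωB97M-V/def2-TZVP//B3LYP-D3(BJ)/def2-SVP in the gas phase of the Z-alkene path lies 4.0 kcal/mol above that of the E-alkene path. Turning to the two products, the reaction energy in electronic energy between the reactant and the product, each at its lowest located minimum at ωB97M-V/def2-TZVP//B3LYP-D3(BJ)/def2-SVP in the gas phase on the E-alkene path, -13.0 kcal/mol, and that on the Z-alkene path, -12.0 kcal/mol, are about the same.

Now let us go to the transition states, which is where your second question belongs. By bond order is meant the Wiberg bond order in the IAO basis, at B3LYP-D3(BJ)/def2-SVP. The two paths are about the same in the mean share of their change in bond order that the two forming and breaking bonds have made, the share of its change in bond order that C7-O3 has made and the synchronicity, all at the transition state. The bond to look at closely is the one that breaks: the share of its change in bond order that C1-N2 has made at the E-alkene transition state, 55%, is smaller than that at the Z-alkene transition state, 61%. Next, set C1-N2 beside C7-O3 at each saddle point. C1-N2 is further along than C7-O3 at the E-alkene transition state, and at the Z-alkene transition state, C7-O3 is less advanced than C1-N2.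

A second pair of barriers stands beside the ones you have seen, from the method that gave the geometries: the barrier in electronic energy above the reactant at its lowest located minimum at B3LYP-D3(BJ)/def2-SVP in the gas phase on the E-alkene path, 9.9 kcal/mol, is lower than that on the Z-alkene path, 13.3 kcal/mol.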